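Which bonds have to be made and broken can be read off `COC(=O)[C@@H:7]([CH3:3])[S@:8](C)=[O:5]>>COC(=O)[CH:7]=[CH2:3].C[S:8][OH:5]`: H3-O5 has to form, while H3-C3 and C7-S8 have to break. As drawn, from left to right, this step is a sulfoxide syn elimination. The reactant is a methyl ester, and its carbon next to the carbonyl group, C7, is drawn as a stereocentre. C7 bears four different substituents: one hydrogen, the ester group, the methyl carbon C3 and the sulfur atom S8. S8 is also drawn with a defined configuration. It bears C7, a methyl group of its own and the terminal oxygen O5, which is joined to S8 by a drawn double bond and carries no hydrogen. C3 carries three hydrogens, and H3 is one of them. As drawn, the reacting atoms form one chain: O5 is bonded to S8, S8 to C7, C7 to C3 and C3 to H3. The ester group stays on C7, and the methyl group stays on S8. One molecule stands on the left of the arrow and two stand on the right. In the first product, C3-C7 rises to a double bond; C7 bears its hydrogen and the ester group, and C3 is a methylene end with two hydrogens. The second product is a small separate molecule in which S8 bears its methyl group and O5, with the sulfur-oxygen bond drawn single, and O5 bears the former H3 through the new bond H3-O5. In this class one molecule passes through the saddle point; level, geometries and harmonic frequencies: B3LYP-D3(BJ)/def2-SVP; an ideal gas, 298.15 K, 1 atm; barriers count from the reactant at its lowest located minimum. A Gibbs free energy of activation adds to the electronic barrier the changes in zero-point energy, thermal enthalpy and, times minus the temperature, entropy. A correction of -3.5 kcal/mol leads from 18.6 kcal/mol in electronic energy to 15.1 kcal/mol in free energy. 66 reactions counted for the class: a median correction of -4.0 kcal/mol, four in five between -4.8 kcal/mol and -3.1 kcal/mol; here it lies inside that range. What to try on a further reaction of the class: take off 4.0 kcal/mol, allow a margin of 0.9 kcal/mol; at least four cases in five stayed inside that. 18.6 kcal/mol less 4.0 kcal/mol leaves 14.6 kcal/mol; computed: 15.1 kcal/mol; the gap, 0.5 kcal/mol, lies inside the margin.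

How often such an estimate holds was counted on some computed cases of the class; for further cases it may hold less often.

On the same geometries the more reliable ωB97M-V/def2-TZVP gives this step an electronic barrier of 32.5 kcal/mol.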